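Start with what sits on the reacting atoms in `O=[C:5]1C[CH:9]([NH2:7])[NH:1]1>>[H]/[N:1]=[CH:9]/C[C:5](=O)[NH2:7]`: C9 carries the amino group N7 and one hydrogen, and C5 carries the carbonyl oxygen. In this step a carbon-nitrogen bond forms, two carbon-nitrogen bonds break and a carbon-nitrogen single bond becomes a double bond; the steps of its class, steps that start from one molecule, taken from a public data set and computed anew, all share this pattern of bonds between the same elements. Of a structure only the changing bonds, and which of them have an atom in common, decide on membership; 10 non-hydrogen atoms is the largest member's size. The reactant `[NH2:7][CH:9]1C[C:5](=O)[NH:1]1` is a four-membered ring made of C5, a methylene carbon, C9 and N1. Note for later: N1 bears one hydrogen and is bonded to both C5 and C9, and C5 with N1 makes up the amide link of the ring. The methylene carbon stands between C5 and C9 on the other side. N7 is outside the ring, so C9 bears two nitrogens, N1 and N7. Now the changes. C5-N1 breaks, so the ring is lost. N7-C9 breaks too, and the amino group leaves C9. C5-N7 forms, which puts that same nitrogen on the carbonyl carbon. C9-N1 rises to a double bond. The product `[H]/[N:1]=[CH:9]/C[C:5]([NH2:7])=O` is an open chain with a primary amide at C5, its nitrogen now N7, and at the other end an imine with one hydrogen on N1 and one on C9. Geometries from B3LYP-D3(BJ)/def2-SVP; on them electronic energies in the gas phase, barriers from the minimum at the reactant end of the path. The barrier of this step: 68.2 kcal/mol at M06-2X/def2-TZVP; 67.4 kcal/mol at ωB97M-V/def2-TZVP; the move, -0.8 kcal/mol. Its class, 162 steps computed alike, has a median of -1.2 kcal/mol for that change, with eight of ten from -1.9 kcal/mol to -0.5 kcal/mol: this step lies inside that span. For a next step of this class computed alike, add the class's median to its barrier at M06-2X/def2-TZVP and allow 0.7 kcal/mol either way for the barrier at ωB97M-V/def2-TZVP: the sum lay that near in eight of ten or more of the steps counted. Taken as it is, this step's barrier at M06-2X/def2-TZVP misses the one at ωB97M-V/def2-TZVP by 0.8 kcal/mol; with the median added the sum reads 67.0 kcal/mol and misses by 0.4 kcal/mol: within the allowance. This step is itself among the 162 steps counted.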